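Here is the reaction as drawn, and your task is to look at which groups sit on the reacting atoms: `c1cc[c:7]([O:9]/[CH:1]=[N:8]/C2CC2)cc1>>c1cc[c:7]([N:8](C2CC2)[CH:1]=[O:9])cc1`. The step drawn here, read from left to right, is a Chapman rearrangement. What do you have on the left? You have one neutral molecule, a phenyl formimidate. A phenyl ring is attached through its carbon C7 to the oxygen O9, and O9 is attached in turn to C1, a carbon that bears one hydrogen and is doubly bonded to the nitrogen N8. What sits on N8? A cyclopropyl ring, a ring of three carbons. And on the right? Again you have one neutral molecule, a formamide, made of the same atoms in a new arrangement. Its nitrogen is a tertiary amide nitrogen, bonded to the phenyl ring, the cyclopropyl ring and C1. Which bond is new on the product side? C7-N8 forms, joining the phenyl carbon to the nitrogen. Which bond is gone? C7-O9 breaks, and O9 is no longer a bridge between two carbons: on the right, its one bonded partner is C1. What happens between C1 and its two heteroatoms? O9-C1 rises to a double bond, and C1-N8 drops to a single bond. The class is one in which one molecule becomes another; both reaction energies are differences between the reactant and the product, each at its lowest located minimum, product side less reactant side; the geometries, the harmonic frequencies and the energies all come from one level, B3LYP-D3(BJ)/def2-SVP in the gas phase; 298.15 K, every species an ideal gas at 1 atm. This step's reaction energy: -18.7 kcal/mol in electronic energy, -17.7 kcal/mol in free energy; the correction is +1.0 kcal/mol. +0.6 kcal/mol is the entropy term by itself: with the count of molecules unchanged, translation carries over and rotation nearly so; zero-point energy and thermal enthalpy make up the other +0.4 kcal/mol of the correction. Leaving the class aside and counting all 14,077 computed steps in which one molecule becomes another, none larger than 26 non-hydrogen atoms, the correction has a median of 0.0 kcal/mol, and four in five lie between -1.7 kcal/mol and +2.8 kcal/mol; for a step whose class is not counted, that gives: the electronic reaction energy as it stands, margin 2.8 kcal/mol. Within the class, over 151 counted steps, the correction has its median at +1.0 kcal/mol; +0.4 kcal/mol to +1.9 kcal/mol holds four of five; the step told here stands inside that range. For a further step of the class: add 1.0 kcal/mol to its electronic reaction energy to obtain the one in free energy; margin 0.9 kcal/mol (how far that range reaches from its median); both margins are on the correction between the two kinds of energy, neither on the level's own error. Worked on this step, the rule by the count of molecules keeps -18.7 kcal/mol; computed: -17.7 kcal/mol; 1.0 kcal/mol apart, inside the count's margin of 2.8 kcal/mol. The class's rule on this step: -18.7 kcal/mol plus 1.0 kcal/mol gives -17.7 kcal/mol, which is the computed value to the tenth; here the class's rule comes nearer.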